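The starting molecule is an open chain of three carbons: an imine carbon with its nitrogen at one end, a carbinol carbon in the middle, and at the other end a carbon that bears an amino group, a hydroxyl group and a hydrogen. The product is an amide with an aminomethyl end.

`[H]/[N:6]=[CH:1]\C(O)[CH:5](N)[OH:9]>>N[C:5](C(O)[CH2:1][NH2:6])=[O:9]`

C1-H5 and N6-H9 form; C5-H5 and O9-H9 break, and the reacting atoms close a ring of six atoms at the transition state.

Atom by atom, the IAO charge, at B3LYP-D3(BJ)/def2-SVP, in e at the reactant end of the path, then at the transition state, then at the product end: H5 0.08, 0.02, 0.13; C5 0.22, 0.35, 0.43; O9 -0.53, -0.47, -0.51; H9 0.34, 0.33, 0.25; N6 -0.41, -0.61, -0.55; C1 0.02, -0.02, -0.13.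

N6 is the imine nitrogen, joined by the drawn double bond to C1 and carrying one hydrogen of its own; the largest shift toward negative charge among the named atoms on the way to the transition state is N6's: 0.20 e. C5 is the chain's other terminal carbon, the one with the amino group, the hydroxyl oxygen O9 and the hydrogen H5 on it, and on the way to the transition state C5 has become more positive by 0.13 e: the largest such shift among the named atoms.

The Wiberg bond orders (IAO basis, at B3LYP-D3(BJ)/def2-SVP) of the bonds that change, again at the reactant end of the path, the transition state and the product end: C1-H5 0.00, 0.49, 0.94; N6-H9 0.00, 0.15, 0.89; C5-H5 0.92, 0.35, 0.00; O9-H9 0.86, 0.70, 0.03; C5-O9 0.96, 1.15, 1.67; C1-N6 1.99, 1.45, 1.05.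

H5 travels from carbon to carbon across the chain, while H9 is the hydroxyl hydrogen that ends on the imine nitrogen; at the transition state C5-H5, which breaks, has gone through 62% of its change in bond order, the most among the bonds that form or break, and N6-H9, which forms, through 16%, the least. A synchronicity of 1 would mean that the bonds that form or break (C1-H5, N6-H9, C5-H5 and O9-H9) have all gone through the same share of their change in bond order at the transition state; it is 0.65, and the bonds that only change their order are not counted in it. The Wiberg orders of an atom's own changing bonds, summed at the reactant end of the path, then at the transition state, then at the product end: N6 (N6-H9 and C1-N6): 1.99, 1.60, 1.94, with its lowest value at the transition state; C5 (C5-H5 and C5-O9): 1.88, 1.50, 1.67, with its lowest value at the transition state.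

For this double hydrogen transfer from the hydroxyl-bearing carbon to the imine group the calculation gives a barrier of 60.3 kcal/mol in electronic energy above the minimum at the reactant end of the path at ωB97M-V/def2-TZVP//B3LYP-D3(BJ)/def2-SVP in the gas phase.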